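`Fc1ccccc1[C:9]#[N+:5][S-:6].C[CH:2]=[CH2:7]>>C[C@H:2]1[C:9](c2ccccc2F)=[N:5][S:6][CH2:7]1`

`CCC[C:9]#[N+:5][S-:6].C[CH:2]=[CH2:7]>>CCC[C:9]1=[N:5][S:6][CH2:7][C@@H:2]1C`

Read from left to right, both reactions drawn here are of one class: each is a 1,3-dipolar cycloaddition of a nitrile sulfide to an alkene.

In the 2-fluorophenyl member and the propyl member alike, the alkene is propene: C2 bears the methyl group and C7 is the methylene end. Also common to both is the reacting chain of the nitrile sulfide, C9, N5 and S6, drawn with a triple bond between C9 and N5, a formal positive charge on N5 and a formal negative charge on S6. In both reactions two bonds form, C9-C2 and S6-C7. C2-C7 drops to a single bond. C9-N5 is drawn as a double bond in the products, and N5 and S6 carry no formal charge there. No bond is drawn as broken. The one group that is changed is the substituent on C9: a 2-fluorophenyl ring in the 2-fluorophenyl member, with fluorine on the ring carbon next to the point of attachment, and a propyl chain in the propyl member. Each group is bonded directly to C9, an atom that gains a bond in the reaction. Each product is a neutral five-membered ring of three carbons, one nitrogen and one sulfur. The ring runs C9, N5, S6, C7, C2, with the changed group on C9 and the methyl group on C2.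

One set of geometries, from B3LYP-D3(BJ)/def2-SVP, serves both levels; a barrier means, for both members, the height above the separated molecules; all barriers here are electronic energies in the gas phase; which barrier is the lower is said only for gaps over 1.0 kcal/mol. The 2-fluorophenyl member's barrier stands at 15.4 kcal/mol and the propyl member's at 14.3 kcal/mol at B3LYP/def2-SVP; the gap is 1.1 kcal/mol, and the lower barrier is the propyl member's. At B3LYP-D3(BJ)/def2-SVP the calculation gives 6.6 kcal/mol for the 2-fluorophenyl member and 6.1 kcal/mol for the propyl member; with 0.5 kcal/mol between the two, the barriers are too close to call. With the change of level the 2-fluorophenyl member's barrier moves by -8.8 kcal/mol and the propyl member's by -8.2 kcal/mol; taken as the propyl member's barrier less the 2-fluorophenyl member's, the gap is -1.1 kcal/mol at B3LYP/def2-SVP and -0.5 kcal/mol at B3LYP-D3(BJ)/def2-SVP, a move of 0.6 kcal/mol. Over 522 counted pairs, made of 364 reactions of this class, by size, the median move is 9.3 kcal/mol for a barrier and 0.6 kcal/mol for a gap, and eight gaps of ten move by 1.8 kcal/mol or less; where the gap is called at B3LYP/def2-SVP, in 317 pairs, the order holds at B3LYP-D3(BJ)/def2-SVP in 227, turns in 8 and is too close to call in 82; this pair is among those counted. Where a further pair of the class comes in, the estimate of the gap at B3LYP-D3(BJ)/def2-SVP is the gap at B3LYP/def2-SVP, to within 1.8 kcal/mol in eight cases of ten; against a gap's 0.6 kcal/mol, a barrier's own median move is 9.3 kcal/mol: twice as much or more; the 1.8 kcal/mol comes from the spread of the gaps' moves and says nothing of the error of either level. Here the gap moves by 0.6 kcal/mol, which is within the allowance of 1.8 kcal/mol; and the order that is called at B3LYP/def2-SVP cannot be called at B3LYP-D3(BJ)/def2-SVP.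

How often such an estimate holds was counted on some computed cases of the class; for further cases it may hold less often.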